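`C[C:4]1=[CH:5][C@@H:9](c2ccncc2)[O:2]1>>C[C:4](/[CH:5]=[CH:9]/c1ccncc1)=[O:2]`

`C[C:4]1=[CH:5][C@@H:9](C2OCCO2)[O:2]1>>C[C:4](/[CH:5]=[CH:9]/C1OCCO1)=[O:2]`

One class holds both reactions shown: taken from left to right as drawn, either one is a four-electron ring opening of a 2H-oxete.

The single change between the two reactions is the group on C9: a 4-pyridyl group in the 4-pyridyl member, a 1,3-dioxolan-2-yl group in the 1,3-dioxolan-2-yl member. The 4-pyridyl group is a six-membered ring with one nitrogen, joined to C9 through the ring carbon opposite that nitrogen. The 1,3-dioxolan-2-yl group is a five-membered ring with two oxygens, joined to C9 through the carbon that lies between them. The left-hand side of each reaction is a four-membered ring of O2, C4, C5 and C9 with its double bond between C4 and C5. The right-hand side is an open chain with a ketone at C4 and a trans double bond between C5 and C9. In both members, O2-C9 breaks and the ring is gone. O2-C4 rises to a double bond, C5-C9 rises to a double bond, and C4-C5 drops to a single bond. On the left-hand side the changed group sits on C9, a ring atom that holds one end of O2-C9. On the right-hand side it sits on C9 again, now an end of the double bond to C5.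

Which member has the lower, that is the more negative, reaction energy is said only for differences above 1.0 kcal/mol; one definition serves both members: right-hand side less left-hand side, taken between the reactant and the product, each at its lowest located minimum; neither the kind of energy nor the medium changes: each number is an electronic reaction energy in the gas phase; the four numbers rest on the structures optimised at B3LYP-D3(BJ)/def2-SVP.

Taken at B3LYP/def2-SVP, the reaction energy is -30.7 kcal/mol in the 4-pyridyl member's case and -26.0 kcal/mol in the 1,3-dioxolan-2-yl member's; the difference comes to 4.7 kcal/mol, and the lower value belongs to the 4-pyridyl member.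

At B3LYP-D3(BJ)/def2-SVP, -30.8 kcal/mol is computed as the reaction energy of the 4-pyridyl member, -25.8 kcal/mol as that of the 1,3-dioxolan-2-yl member; the 4-pyridyl member's reaction energy is the lower of the two, by 5.0 kcal/mol.

On paper, the 1,3-dioxolan-2-yl member's reaction forwards and the 4-pyridyl member's backwards add up to an exchange, whose energy is the 1,3-dioxolan-2-yl member's reaction energy less the 4-pyridyl member's.

Between B3LYP/def2-SVP and B3LYP-D3(BJ)/def2-SVP the shifts in reaction energy are -0.1 kcal/mol for the 4-pyridyl member, +0.2 kcal/mol for the 1,3-dioxolan-2-yl member: the difference goes from +4.7 kcal/mol to +5.0 kcal/mol, a change of 0.3 kcal/mol.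

For 368 pairs from 264 reactions of the class, a reaction energy shifts by 0.6 kcal/mol in the median, a difference by 0.3 kcal/mol (sizes only); eight in ten differences change by 0.6 kcal/mol at most; a lower member can be named at B3LYP/def2-SVP in 310 pairs: at B3LYP-D3(BJ)/def2-SVP the same member is lower in 297, the other in none, and the call is too close in 13; that count includes this pair.

In the case of one more pair from this class, estimate the difference at B3LYP-D3(BJ)/def2-SVP by the one at B3LYP/def2-SVP; eight times out of ten the two lie within 0.6 kcal/mol; of the 310 ranked pairs the ranking survives in 297; the 0.3 kcal/mol of a difference compares with 0.6 kcal/mol for a reaction energy on its own: at least double; the 0.6 kcal/mol reflects how the differences scatter, not how accurate either level is.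

For this pair the rule is off by 0.3 kcal/mol, a miss within the 0.6 kcal/mol that covers eight pairs in ten; the ranking is the same both times: the 4-pyridyl member lies lower at B3LYP/def2-SVP and at B3LYP-D3(BJ)/def2-SVP.

How often such an estimate holds was counted on some computed cases of the class; for further cases it may hold less often.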